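I start with the drawing: `C=C/[CH:5]=[N+:1](/C)[O-:8].C[C:2](C=O)=[CH2:9]>>C=C[C@@H:5]1[N:1](C)[O:8][C@@:2](C)(C=O)[CH2:9]1`. C5 carries a vinyl group and is double-bonded to N1. N1 carries a methyl group and O8. C2 carries a methyl group and a formyl group. C9 is a methylene end, double-bonded to C2.

The step drawn here, read from left to right, is a 1,3-dipolar cycloaddition of a nitrone to an alkene.

Two bonds form: C5-C9 and O8-C2. C5-N1 drops to a single bond, and C9-C2 drops to a single bond. The product holds a ring of five atoms: C5, N1, O8, C2 and C9. C2 is quaternary in the product.

What would one expect from these structures alone? The forecaster expected the formyl group to speed the addition. It expected the methyl group on C2 to slow the addition because that carbon would become quaternary. The forecaster concluded that the barrier should come out slightly raised by that new centre. The forecaster reasoned that two pi bonds would be traded for two sigma bonds. It expected that trade to release energy. The forecaster thought the dipole would give up its stabilization and the alkene its conjugation with the formyl group. It expected those losses and the quaternary centre to temper the energy released.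

Now I commit to a height. What follows is electronic energy at ωB97M-V/def2-TZVP on geometries from B3LYP-D3(BJ)/def2-SVP in the gas phase, with each barrier counted from the separated molecules, wherever nothing else is named. The calculation gives a barrier of 12.1 kcal/mol in electronic energy above the separated molecules at ωB97M-V/def2-TZVP//B3LYP-D3(BJ)/def2-SVP in the gas phase. For that climb, the blind forecast of 15.0 kcal/mol for the barrier in electronic energy above the separated molecules at ωB97M-V/def2-TZVP//B3LYP-D3(BJ)/def2-SVP in the gas phase was 2.9 kcal/mol too high.

I keep the geometries and vary the method. The barrier in electronic energy above the separated molecules in the gas phase, always with the saddle point and the minima on both sides as optimised at B3LYP-D3(BJ)/def2-SVP, comes to 6.5 kcal/mol at B3LYP-D3(BJ)/def2-SVP, 13.2 kcal/mol at B3LYP-D3(BJ)/def2-TZVP, 4.8 kcal/mol at PBE0-D3(BJ)/def2-SVP, 10.5 kcal/mol at PBE0-D3(BJ)/def2-TZVP and 12.1 kcal/mol at ωB97M-V/def2-TZVP.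

Now I take the shifts one at a time. I keep the functional and change the basis. With B3LYP-D3(BJ)/def2-SVP as the reference, B3LYP-D3(BJ)/def2-TZVP//B3LYP-D3(BJ)/def2-SVP gives a barrier, counted from the separated molecules, that is 6.7 kcal/mol higher, in electronic energy in the gas phase. I keep the basis and change the functional. With B3LYP-D3(BJ)/def2-SVP as the reference, PBE0-D3(BJ)/def2-SVP//B3LYP-D3(BJ)/def2-SVP gives a barrier, counted from the separated molecules, that is 1.7 kcal/mol lower, in electronic energy in the gas phase. Then I change both. With B3LYP-D3(BJ)/def2-SVP as the reference, PBE0-D3(BJ)/def2-TZVP//B3LYP-D3(BJ)/def2-SVP gives a barrier, counted from the separated molecules, that is 4.0 kcal/mol higher, in electronic energy in the gas phase.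

The surroundings come last. I begin with the polar solvent. At B3LYP-D3(BJ)/def2-SVP, in electronic energy, a conductor-like polarizable continuum model of acetonitrile in place of the gas phase raises the barrier, counted from the separated molecules, by 3.8 kcal/mol. One more pass. At B3LYP-D3(BJ)/def2-SVP, in electronic energy, the SMD (solvation model based on density) continuum model of acetonitrile in place of the gas phase raises the barrier, counted from the separated molecules, by 3.2 kcal/mol. Then I turn to the other solvent, with the same two models. At B3LYP-D3(BJ)/def2-SVP, in electronic energy, a conductor-like polarizable continuum model of toluene in place of the gas phase raises the barrier, counted from the separated molecules, by 2.0 kcal/mol, and at B3LYP-D3(BJ)/def2-SVP, in electronic energy, the SMD (solvation model based on density) continuum model of toluene in place of the gas phase raises the barrier, counted from the separated molecules, by 2.2 kcal/mol.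

Where does the step lead? The path ends with a reaction energy of -20.0 kcal/mol in electronic energy between the minima at the two ends of the path at ωB97M-V/def2-TZVP//B3LYP-D3(BJ)/def2-SVP in the gas phase. The same path has a reaction energy of -10.0 kcal/mol in electronic energy between the minima at the two ends of the path at B3LYP-D3(BJ)/def2-SVP in the gas phase. The two sides have a reaction energy of -28.0 kcal/mol in electronic energy between the separate, relaxed molecules of the two sides at ωB97M-V/def2-TZVP//B3LYP-D3(BJ)/def2-SVP in the gas phase. The blind forecast of -25.0 kcal/mol for the reaction energy in electronic energy between the separate, relaxed molecules of the two sides at ωB97M-V/def2-TZVP//B3LYP-D3(BJ)/def2-SVP in the gas phase was 3.0 kcal/mol too high.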